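`C=[N:6]/C(N)=[C:9](/C)[CH2:7]C`

Two bonds are at issue in this step: C7-N6 forms and C7-C9 breaks. In the reactant `C=[N:6]/C(N)=[C:9](/C)[CH2:7]C` the methylene carbon C7 of the ethyl group is attached to the alkene carbon C9, and the imine nitrogen N6 is separated from C9 by the single carbon that carries the amino group. In the product `C=[N+:6](/C(N)=[C-:9]/C)[CH2:7]C` the ethyl group stands on N6, which is drawn with a formal positive charge, and C9, now without its ethyl substituent, is drawn with a formal negative charge. The step is thus a shift of an ethyl group from carbon to nitrogen within one molecule, and a neutral structure becomes a charge-separated one. At the saddle point the reacting atoms form a ring of four atoms. The geometries of the saddle point and of the minima on both sides were optimised at B3LYP-D3(BJ)/def2-SVP in the gas phase; the other levels are single points on those structures.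

How high is the climb for such a migration, and how much does the number move when the level is changed? As a convention for what comes next, energies are given in electronic energy at B3LYP-D3(BJ)/def2-SVP in the gas phase, unless something else is named, and a barrier is counted from the minimum at the reactant end of the path. For the ethyl shift the geometry's own level yields a 102.2 kcal/mol barrier in electronic energy above the minimum at the reactant end of the path at B3LYP-D3(BJ)/def2-SVP in the gas phase. The energy difference between the two ends of the path appears as a reaction energy of 64.5 kcal/mol in electronic energy between the minima at the two ends of the path at B3LYP-D3(BJ)/def2-SVP in the gas phase.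

What do the single points give? With the next level in turn, the migration has a 107.9 kcal/mol barrier in electronic energy above the minimum at the reactant end of the path at M06-2X/def2-TZVP//B3LYP-D3(BJ)/def2-SVP in the gas phase. Set against the starting value, in electronic energy in the gas phase, the change from B3LYP-D3(BJ)/def2-SVP to M06-2X/def2-TZVP//B3LYP-D3(BJ)/def2-SVP raises the barrier, counted from the minimum at the reactant end of the path, by 5.8 kcal/mol. This level also assigns the step a reaction energy of 65.6 kcal/mol in electronic energy between the minima at the two ends of the path at M06-2X/def2-TZVP//B3LYP-D3(BJ)/def2-SVP in the gas phase.

The remaining level yields a 107.1 kcal/mol barrier in electronic energy above the minimum at the reactant end of the path at ωB97M-V/def2-TZVP//B3LYP-D3(BJ)/def2-SVP in the gas phase. Here, in electronic energy in the gas phase, the change from B3LYP-D3(BJ)/def2-SVP to ωB97M-V/def2-TZVP//B3LYP-D3(BJ)/def2-SVP raises the barrier, counted from the minimum at the reactant end of the path, by 5.0 kcal/mol. For the charge-separated product the same single points give a reaction energy of 65.9 kcal/mol in electronic energy between the minima at the two ends of the path at ωB97M-V/def2-TZVP//B3LYP-D3(BJ)/def2-SVP in the gas phase.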